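`C/[N:2]=[CH:1]/[C:9](C)=[CH:6]\[O:3][SiH:7](C)C>>C[N:2](/[CH:1]=[C:9](/C)[CH:6]=[O:3])[SiH:7](C)C`

`C/[N:2]=[CH:1]/[C:9](C(F)F)=[CH:6]\[O:3][SiH:7](C)C>>C[N:2](/[CH:1]=[C:9](/C(F)F)[CH:6]=[O:3])[SiH:7](C)C`

Read from left to right, both reactions drawn here are of one class: each is a 1,5-shift of a silyl group from oxygen to nitrogen.

Both the methyl member and the difluoromethyl member share one reacting frame: the chain N2, C1, C9, C6, O3, with a methyl group on N2 and, on O3, a silyl group whose silicon, Si7, bears two methyl groups and one hydrogen. Each reactant joins an imine, with its double bond between N2 and C1, to a silyl enol ether, with its double bond between C9 and C6. In both reactions N2-Si7 forms and O3-Si7 breaks. C1-C9 rises to a double bond, and so does C6-O3. N2-C1 drops to a single bond, and so does C9-C6. The one group that differs stands on C9: a methyl group in the methyl member, a difluoromethyl group in the difluoromethyl member. C9 is the middle atom of the chain and belongs to neither N2-Si7 nor O3-Si7. In the reactant, two bonds separate C9 from N2 and from O3, and three separate it from Si7. Each product is a silylated enamine: N2 carries the methyl and silyl groups, and C9 carries the varied group beside an aldehyde group made up of C6 and O3.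

The energies in both media rest on the geometries optimised in the gas phase; a barrier means, for both members, the height above the reactant at its lowest located minimum; electronic energy and the level B3LYP-D3(BJ)/def2-SVP apply to every barrier here; which barrier is the lower is said only for gaps over 1.0 kcal/mol.

In the gas phase one finds a barrier of 4.8 kcal/mol for the methyl member and of 3.9 kcal/mol for the difluoromethyl member; with 0.9 kcal/mol between the two, the barriers are too close to call.

The barriers in a conductor-like polarizable continuum model of acetonitrile are 5.4 kcal/mol for the methyl member and 2.4 kcal/mol for the difluoromethyl member; between the two lies a gap of 3.0 kcal/mol, the difluoromethyl member being the lower.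

The change from the gas phase to the conductor-like model of acetonitrile moves the methyl member's barrier by +0.6 kcal/mol and the difluoromethyl member's by -1.5 kcal/mol; the difluoromethyl member's barrier less the methyl member's makes a gap of -0.9 kcal/mol before the change and of -3.0 kcal/mol after, a move of 2.1 kcal/mol.

Taking the counted pairs of the class together, 64 pairs of 57 reactions, the same change of medium moves a barrier by 1.1 kcal/mol in the median and a pair's gap by 1.6 kcal/mol, sizes without sign; eight of ten gaps move by 2.4 kcal/mol or less; of the 38 pairs whose gap is called in the gas phase, the order in the conductor-like model of acetonitrile is the same in 30, the reverse in none and too close to call in 8; the class's count takes in this pair too.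

Where a further pair of the class comes in, the gap in the gas phase carries over to the conductor-like model of acetonitrile as it is, within 2.4 kcal/mol in eight cases of ten; a single barrier moves no further here than a gap: 1.1 kcal/mol in the median against 1.6 kcal/mol; these numbers are on the change of medium alone, not on how true the continuum model is.

This pair's own move of the gap, 2.1 kcal/mol, lies within the 2.4 kcal/mol that covers eight cases of ten; too close to call in the gas phase, the pair's order is called in the conductor-like model of acetonitrile: the difluoromethyl member has the lower barrier.

How often such an estimate holds was counted on some computed cases of the class; for further cases it may hold less often.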